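In `C[CH:3]=[C:4]=O.O=[N+]([O-])c1cccc([CH:2]=[O:9])c1>>C[C@H:3]1[C:4](=O)[O:9][C@H:2]1c1cccc([N+](=O)[O-])c1` two bonds have to be made, C3-C2 and C4-O9, and the two double bonds C3-C4 and C2-O9 have to give ground: neither is severed, and each drops to a single bond. The step drawn here, read from left to right, is a [2+2] cycloaddition of a ketene with a carbonyl compound to a beta-lactone. The drawings fix the two ends of the step and say nothing on the path between them, so this account of the structures keeps to what they show.

The ketene `C[CH:3]=[C:4]=O` supplies C3 and C4. C3 carries a methyl group and one hydrogen and is doubly bonded to C4. C4 carries no hydrogen and is doubly bonded on its other side to an oxygen atom, which stays on C4 as a carbonyl oxygen from one end of the step to the other. The aldehyde `O=[N+]([O-])c1cccc([CH:2]=[O:9])c1` supplies C2 and O9. C2 carries one hydrogen and a benzene ring, and O9 is its carbonyl oxygen, bonded to nothing else. The benzene ring bears a nitro group meta to C2, drawn with a formal positive charge on nitrogen and a formal negative charge on one of its oxygens. That group is attached to the ring and to none of C2, C3, C4 or O9, and none of these four atoms bears a formal charge in either partner.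

Of the new bonds, C3-C2 joins the methyl-bearing carbon of the ketene to the aldehyde carbon, and C4-O9 joins the central ketene carbon to the aldehyde oxygen. The product `C[C@H:3]1[C:4](=O)[O:9][C@H:2]1c1cccc([N+](=O)[O-])c1` contains every atom of both partners. Its ring runs from C3 to C4, on to O9, on to C2 and back to C3, so it has four members. C4 is now a lactone carbonyl carbon, bonded to C3, to O9 and to its exocyclic oxygen. O9 has become the ring oxygen, bridging C2 and C4. C3 keeps its methyl group and its hydrogen, and C2 keeps its hydrogen and the nitro-substituted benzene ring, so the methyl group and the aryl group stand on neighbouring ring atoms. Both C3 and C2 are drawn as stereocentres with a defined configuration, which neither atom has in the partners.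

At B3LYP-D3(BJ)/def2-SVP in the gas phase: electronic energies, counted from the complex of the two partners; a bond's progress is the share made of its change in Wiberg bond order between the path's two ends. The step has a barrier of 24.9 kcal/mol and a reaction energy of -24.1 kcal/mol. The saddle point has C3-C2 at 2.45 Å (bond order 0.25) and C4-O9 at 1.71 Å (bond order 0.49). The 342 steps of its class, computed alike, have a median of 34% for how far the two forming bonds have come at the saddle point, and eight of ten lie between 29% and 41%; here it is 37% on the mean: this step lies inside that span. These steps split at their median reaction energy, -30.7 kcal/mol: the more downhill half has its saddle points at a median of 32%, the other half at 36%: 4 points apart, the more downhill half the less far along, but step by step the tie is weak (a correlation of +0.33 between reaction energy and progress; under +0.50): in this class the two halves do not part clearly; this step is of the less downhill half. From class to class: of the 87 classes computed alike, the third whose median reaction energies are the most downhill (-107.9 kcal/mol to -31.5 kcal/mol) has its classes' saddle points at a median of 27%, the middle third 39%, the third at the uphill end (-9.5 kcal/mol to +39.7 kcal/mol) 51%; this step's class, at -30.7 kcal/mol, is of the middle third; for related steps textbooks know this direction, the more downhill the earlier the saddle point, as the Hammond postulate. Eight of ten or more of the steps of this step's class keep within 7 points of its median; allow for as much on a next step of the class.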